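The drawing, `C/[CH:4]=[CH:1]\[CH:9]=[CH2:7].Clc1ccccc1[CH:5]=[O:6]>>C[C@@H:4]1[CH:1]=[CH:9][CH2:7][C@@H:5](c2ccccc2Cl)[O:6]1`, puts a methyl group on C4, leaves C7 as a methylene end, and attaches a benzene ring to C5, with a chlorine on the ring carbon next to the point of attachment. C1 and C9 carry only hydrogen. What has to change? The bonds C7-C5 and C4-O6 form. C9-C1 rises to a double bond, and C7-C9, C1-C4 and C5-O6 each drop to a single bond. The product carries a six-membered ring with one oxygen in it.

The step drawn here, read from left to right, is a hetero-Diels-Alder reaction of a diene with a heterodienophile.

From the structures alone, how high should the climb be? The forecaster reasoned that a carbonyl group without an acid was a poor partner for a plain diene. It thought that the methyl group on C4 would have to point inward against a hydrogen on C7. The ortho chlorine should help only slightly. The barrier was expected to stand above that of an all-carbon cycloaddition.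

And where should the step end? The forecaster reasoned that giving up the strong carbonyl pi bond would release less energy than an all-carbon ring closure. Lost conjugation between the aldehyde and its ring should trim the release further. It expected a downhill reaction all the same.

Before any number can be trusted, what kind of energy is meant? What follows is electronic energy at ωB97M-V/def2-TZVP on geometries from B3LYP-D3(BJ)/def2-SVP in the gas phase, with each barrier counted from the separated molecules, wherever nothing else is named. The saddle point presents a barrier that comes to 25.8 kcal/mol above the separated molecules, in electronic energy at ωB97M-V/def2-TZVP//B3LYP-D3(BJ)/def2-SVP in the gas phase. The blind forecast of 32.0 kcal/mol for the barrier in electronic energy above the separated molecules at ωB97M-V/def2-TZVP//B3LYP-D3(BJ)/def2-SVP in the gas phase lies 6.2 kcal/mol over the calculated value.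

Does that figure depend on the method chosen? Level after level on the same structures (the saddle point and the minima on both sides, from B3LYP-D3(BJ)/def2-SVP), the barrier in electronic energy above the separated molecules in the gas phase reads 20.1 kcal/mol at B3LYP-D3(BJ)/def2-SVP, 30.7 kcal/mol at B3LYP/6-31G(d), 24.2 kcal/mol at B3LYP-D3(BJ)/def2-TZVP and 25.8 kcal/mol at ωB97M-V/def2-TZVP. How far does each change of level move the barrier away from the level of the geometries? In the first comparison, going from B3LYP-D3(BJ)/def2-SVP to B3LYP/6-31G(d)//B3LYP-D3(BJ)/def2-SVP, in electronic energy in the gas phase, raises the barrier, counted from the separated molecules, by 10.6 kcal/mol. In the second comparison, going from B3LYP-D3(BJ)/def2-SVP to B3LYP-D3(BJ)/def2-TZVP//B3LYP-D3(BJ)/def2-SVP, in electronic energy in the gas phase, raises the barrier, counted from the separated molecules, by 4.1 kcal/mol.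

A sceptic still has to ask about the surrounding medium. The barrier, counted from the separated molecules, rises by 1.5 kcal/mol on the way from the gas phase into a conductor-like polarizable continuum model of acetonitrile, at B3LYP-D3(BJ)/def2-SVP, in electronic energy. Next, the barrier, counted from the separated molecules, rises by 1.4 kcal/mol on the way from the gas phase into the SMD (solvation model based on density) continuum model of acetonitrile, at B3LYP-D3(BJ)/def2-SVP, in electronic energy. Turning to the second medium, the barrier, counted from the separated molecules, moves by 0.8 kcal/mol on the way from the gas phase into a conductor-like polarizable continuum model of toluene, at B3LYP-D3(BJ)/def2-SVP, in electronic energy: the two values count as about the same. Finally, the barrier, counted from the separated molecules, rises by 1.3 kcal/mol on the way from the gas phase into the SMD (solvation model based on density) continuum model of toluene, at B3LYP-D3(BJ)/def2-SVP, in electronic energy.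

Where, then, does the step lead? The path ends with a reaction energy of -21.1 kcal/mol between the minima at the two ends of the path, in electronic energy at ωB97M-V/def2-TZVP//B3LYP-D3(BJ)/def2-SVP in the gas phase. The geometry's own level gives a reaction energy of -17.0 kcal/mol between the minima at the two ends of the path, in electronic energy at B3LYP-D3(BJ)/def2-SVP in the gas phase. The separated species show a reaction energy of -28.1 kcal/mol between the separate, relaxed molecules of the two sides, in electronic energy at ωB97M-V/def2-TZVP//B3LYP-D3(BJ)/def2-SVP in the gas phase. The blind forecast of -15.0 kcal/mol for the reaction energy in electronic energy between the separate, relaxed molecules of the two sides at ωB97M-V/def2-TZVP//B3LYP-D3(BJ)/def2-SVP in the gas phase lies 13.1 kcal/mol over the calculated value.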